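`F[C:7]([CH:1]=[CH2:8])=[CH2:3].O=C/[CH:4]=[CH:5]/c1ccco1`

Student: If a paper quotes one barrier for this cycloaddition, how far does that number depend on the level it was taken at?

Tutor: Start with the ring of six reacting atoms at the saddle point: C8, C1, C7 and C3 of the fluorinated diene `C=CC(=C)F`, held s-cis, and C4 and C5 of the furyl-substituted enal `O=C/C=C/c1ccco1`, in the endo arrangement. Written with labels, the step is `F[C:7]([CH:1]=[CH2:8])=[CH2:3].O=C/[CH:4]=[CH:5]/c1ccco1>>O=C[C@H:4]1[CH2:3][C:7](F)=[CH:1][CH2:8][C@@H:5]1c1ccco1`. Read the changes off the drawing. C8-C5 forms and C3-C4 forms, and these two new bonds close the carbocycle of `O=C[C@H:4]1[CH2:3][C:7](F)=[CH:1][CH2:8][C@@H:5]1c1ccco1`. C8-C1 drops to a single bond, C7-C3 drops to a single bond, and C5-C4 drops to a single bond. C1-C7 rises to a double bond, and C7 keeps its fluorine throughout. The aldehyde group ends up on C4 and the furan ring on C5.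

The saddle point and the minima on both sides were optimised at B3LYP-D3(BJ)/def2-SVP; each further level is a single point on those structures. What does each level make of the height of this saddle point? And by how much does each stand apart from the geometry's own level?

A convention comes before any energy: what follows is electronic energy at B3LYP-D3(BJ)/def2-SVP in the gas phase wherever nothing else is named, with each barrier counted from the separated molecules. For the height itself, on the geometries optimised at B3LYP-D3(BJ)/def2-SVP, the saddle point's and those of the minima on both sides, the barrier in electronic energy above the separated molecules in the gas phase comes to 14.3 kcal/mol at B3LYP-D3(BJ)/def2-SVP, 14.2 kcal/mol at B3LYP-D3(BJ)/6-31G(d), 17.3 kcal/mol at ωB97X-D/def2-SVP and 22.0 kcal/mol at ωB97X-D/def2-TZVP.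

The reaction energies take the same order of levels. The geometry's own level yields a -36.5 kcal/mol reaction energy in electronic energy between the separate, relaxed molecules of the two sides at B3LYP-D3(BJ)/def2-SVP in the gas phase. With the other basis set the result is a -36.0 kcal/mol reaction energy in electronic energy between the separate, relaxed molecules of the two sides at B3LYP-D3(BJ)/6-31G(d)//B3LYP-D3(BJ)/def2-SVP in the gas phase. Next comes a -47.0 kcal/mol reaction energy in electronic energy between the separate, relaxed molecules of the two sides at ωB97X-D/def2-SVP//B3LYP-D3(BJ)/def2-SVP in the gas phase. The fourth level returns a -39.2 kcal/mol reaction energy in electronic energy between the separate, relaxed molecules of the two sides at ωB97X-D/def2-TZVP//B3LYP-D3(BJ)/def2-SVP in the gas phase.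

Now your actual question, the shifts of the barrier. Set against B3LYP-D3(BJ)/def2-SVP, B3LYP-D3(BJ)/6-31G(d)//B3LYP-D3(BJ)/def2-SVP moves the barrier, counted from the separated molecules, by 0.1 kcal/mol, which counts as about the same, both in electronic energy in the gas phase. Set against B3LYP-D3(BJ)/def2-SVP, ωB97X-D/def2-SVP//B3LYP-D3(BJ)/def2-SVP raises the barrier, counted from the separated molecules, by 3.0 kcal/mol, both in electronic energy in the gas phase. Set against B3LYP-D3(BJ)/def2-SVP, ωB97X-D/def2-TZVP//B3LYP-D3(BJ)/def2-SVP raises the barrier, counted from the separated molecules, by 7.6 kcal/mol, both in electronic energy in the gas phase.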